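The bonds to make in `COC(=O)C[N+:9](=[CH2:3])[O-:2].O=C1OC[CH:6]=[CH:4]1>>COC(=O)C[N:9]1[CH2:3][C@@H:6]2COC(=O)[C@@H:4]2[O:2]1` are C3-C6 and O2-C4. The step drawn here, read from left to right, is a 1,3-dipolar cycloaddition of a nitrone to an alkene.

The nitrone is `[CH2:3]=[N+:9]([O-:2])CC(=O)OC`. Its N9 is the positively charged nitrogen, and it carries three groups: C3 through a double bond, O2 through a single bond, and a methylene that leads on to a methyl ester group. C3 is a plain methylene end with two hydrogens. O2 holds the negative charge. The alkene is `O=C1[CH:4]=[CH:6]CO1`, a five-membered cyclic ester with its double bond inside the ring, between C6 and C4. C4 bears one hydrogen and is joined to the carbonyl carbon of that ring. C6 bears one hydrogen and is joined to the ring methylene, which leads on to the ring oxygen. The two ends of the double bond therefore differ in their neighbours. The pairing as drawn puts the methylene end C3 on C6, and O2 on C4, the carbon next to the carbonyl. C3-N9 drops to a single bond, and C6-C4 drops to a single bond as well. The transition state of this step is endo, with the reacting atoms in a ring of five atoms.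

New in the product `COC(=O)C[N:9]1[CH2:3][C@@H:6]2COC(=O)[C@@H:4]2[O:2]1` is a five-membered ring of N9, C3, C6, C4 and O2, fused to the cyclic ester along C6-C4. N9 and O2 are now neutral, C6 bears C3, C4 bears O2, and both C6 and C4 are stereocentres as drawn.

Barriers from the separated molecules, in electronic energy, in the gas phase, on geometries optimised at B3LYP-D3(BJ)/def2-SVP. At B3LYP-D3(BJ)/def2-SVP this step's barrier is 3.4 kcal/mol, at B3LYP-D3(BJ)/def2-TZVP 10.6 kcal/mol: a move by +7.2 kcal/mol. For that change the class's median is +5.5 kcal/mol over 299 steps computed alike; eight of ten lie between +4.3 kcal/mol and +6.6 kcal/mol; this step lies over the upper end of that span. Add the class's median to a barrier at B3LYP-D3(BJ)/def2-SVP: in eight of ten or more of these steps the sum lay within 1.2 kcal/mol of the barrier at B3LYP-D3(BJ)/def2-TZVP; on a next step of the class allow for as much. On this step itself 3.4 kcal/mol with the median added gives 8.9 kcal/mol, 1.7 kcal/mol from the 10.6 kcal/mol at B3LYP-D3(BJ)/def2-TZVP: outside that allowance.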